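Student: How high is the barrier when `O=NNNN=O` closes to `O=NOn1[nH][nH]1`, and what does the transition state look like?

Tutor: Let me begin with what a forecaster thought on seeing only the two structures, and then go through the calculation item by item. The forecaster pictured a nitroso group that would have to travel from one end of the chain to the oxygen at the other end while the chain shuts into a small ring made only of nitrogen atoms. The forecaster reasoned that three neighbouring nitrogens with lone pairs would repel one another in such a ring. It reasoned that the new link to oxygen would be a weak single bond and that it would replace stronger bonding in the reactant. The product was therefore expected to lie above the reactant, and the saddle point was expected to come late. Both forming bonds should then already be shortened toward their final single-bond values. The forecaster argued that orbital overlap would be poor during such a migration, so the barrier was expected to be large.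

Now the structures themselves, with labels: `O=[N:4][NH:3]N[N:5]=[O:7]>>O=[N:4][O:7][n:5]1[nH][nH:3]1`. N3 carries the nitroso nitrogen N4 in the reactant, and N5 carries the oxygen O7. N3-N4 breaks. N3-N5 forms, which closes a three-membered ring with the nitrogen that lies between N3 and N5. N4-O7 forms, so the nitroso group ends up attached through O7. N5-O7 drops to a single bond. At the transition state the reacting atoms N3, N4, O7 and N5 form a ring of four atoms.

The geometry of that saddle point comes next. It is characterised by a single imaginary frequency of 545i cm-1. For the migrating group, the optimised structure has N4-O7 measuring 2.12 Å at the transition state, against N4-O7 measuring 1.53 Å at the product end of the path. On this distance, the blind forecast of 1.80 Å for N4-O7 at the transition state is 0.32 Å shorter than the calculated value. The ring closure is the other new contact: the calculation finds N3-N5 measuring 1.74 Å, and the closed ring shows N3-N5 measuring 1.44 Å at the product end of the path. The blind forecast of 1.85 Å for N3-N5 at the transition state is 0.11 Å longer than the calculated value and counts as a hit. The bond that is given up appears as N3-N4 measuring 2.10 Å, starting from N3-N4 measuring 1.37 Å at the reactant end of the path.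

How far has each bond come? A word on terms: by bond order is meant the Wiberg bond order in the IAO basis, by charge the IAO charge, at B3LYP-D3(BJ)/def2-SVP. For the bond to oxygen, N4-O7 stands at 33% of its change in bond order at the transition state. For the ring closure, N3-N5 stands at 59% of its change in bond order, and for the bond that breaks, N3-N4 stands at 69% of its change in bond order. Between the two new bonds, at the transition state, N3-N5 is further along than N4-O7. Over all of them, on average the three forming and breaking bonds stand at 54% of their change in bond order at the transition state, with a synchronicity of 0.81 at the transition state. As to where the saddle point lies along the path, the blind forecast that the transition state would be late does not hold: the saddle point is central.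

That leaves your question about the height. For the energies, the level is ωB97M-V/def2-TZVP//B3LYP-D3(BJ)/def2-SVP in the gas phase and the energies are given in electronic energy, unless something else is named; a barrier is counted from the minimum at the reactant end of the path. Between the two ends, the computed path has a reaction energy in electronic energy between the minima at the two ends of the path at ωB97M-V/def2-TZVP//B3LYP-D3(BJ)/def2-SVP in the gas phase that comes to 49.1 kcal/mol. The climb to the four-membered saddle point comes out as a barrier of 81.2 kcal/mol in electronic energy above the minimum at the reactant end of the path at ωB97M-V/def2-TZVP//B3LYP-D3(BJ)/def2-SVP in the gas phase. Set against this number, the blind forecast of 52.0 kcal/mol for the barrier in electronic energy above the minimum at the reactant end of the path at ωB97M-V/def2-TZVP//B3LYP-D3(BJ)/def2-SVP in the gas phase lies 29.2 kcal/mol under the calculated value.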